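`CCC(=O)C[N+:5]([B-:6](F)(F)[CH2:2][CH:1]=[CH2:9])=[CH2:3]>>CCC(=O)C[N:5]([B:6](F)F)[CH2:3][CH2:9][CH:1]=[CH2:2]`

`CCOC(=O)C[N+:5]([B-:6](F)(F)[CH2:2][CH:1]=[CH2:9])=[CH2:3]>>CCOC(=O)C[N:5]([B:6](F)F)[CH2:3][CH2:9][CH:1]=[CH2:2]`

Taken from left to right as drawn, each of the two reactions is a transfer of the allyl group from boron to the imine carbon within the adduct of an allylborane with an imine, over a ring of six, giving an aminoborane.

The single change between the two structures is one group: the propanoyl group of the propanoyl member is an ethoxycarbonyl group in the ethoxycarbonyl member. On the left-hand side of each reaction stands the adduct. N5 carries a formal positive charge and a double bond to the methylene carbon C3. B6 carries a formal negative charge, two fluorine atoms and the allyl group, which is bonded to boron through C2 and has its double bond between C1 and the terminal carbon C9. On the right-hand side of each reaction stands the aminoborane, with no formal charge on N5 or B6. Nitrogen now bears a chain of four carbons in the sequence C3, C9, C1, C2, which ends in a double bond. The new bond is C9-C3, and C2-B6 is lost. C1-C2 rises to a double bond. C9-C1 drops to a single bond, and so does N5-C3. In both members, and on both sides, the varied group is attached to an unlabelled methylene carbon bonded to N5. That carbon separates the group from N5, so the group sits further off, on no atom whose bonds change and next to none.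

Both reaction energies are defined alike: the difference between the reactant and the product, each at its lowest located minimum, with the left-hand side subtracted; two reaction energies within 1.0 kcal/mol of each other are too close to call; otherwise the more negative one is named as the lower; the same structures, those optimised at B3LYP-D3(BJ)/def2-SVP, are used at both levels; only the level changes; the reaction energies stay electronic and in the gas phase.

At B3LYP-D3(BJ)/def2-SVP the propanoyl member shows a reaction energy of -25.5 kcal/mol, the ethoxycarbonyl member one of -27.5 kcal/mol: a difference of 2.0 kcal/mol, and the ethoxycarbonyl member lies lower.

The propanoyl member has a reaction energy of -25.3 kcal/mol at B3LYP-D3(BJ)/def2-TZVP, the ethoxycarbonyl member one of -26.7 kcal/mol: the ethoxycarbonyl member is lower in reaction energy by 1.4 kcal/mol.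

On paper, the ethoxycarbonyl member's reaction forwards and the propanoyl member's backwards add up to an exchange, whose energy is the ethoxycarbonyl member's reaction energy less the propanoyl member's.

Between B3LYP-D3(BJ)/def2-SVP and B3LYP-D3(BJ)/def2-TZVP the shifts in reaction energy are +0.2 kcal/mol for the propanoyl member, +0.8 kcal/mol for the ethoxycarbonyl member; with its sign, the difference is -2.0 kcal/mol before and -1.4 kcal/mol after the change, 0.6 kcal/mol apart.

For 182 counted pairs from 134 reactions of the class, this change of level shifts a reaction energy by 0.9 kcal/mol and the difference within a pair by 0.4 kcal/mol, median sizes; in eight pairs out of ten the difference changes by at most 0.8 kcal/mol; of 102 pairs with a lower member at B3LYP-D3(BJ)/def2-SVP, that member is still the lower at B3LYP-D3(BJ)/def2-TZVP in 90, the other one in none, and the call is too close in 12; the pairs counted for the class include this pair.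

For one more pair from the class, carry the difference at B3LYP-D3(BJ)/def2-SVP over unchanged; eight times out of ten the difference at B3LYP-D3(BJ)/def2-TZVP lies within 0.8 kcal/mol of that; of the 102 ranked pairs the ranking survives in 90; one reaction energy alone shifts by 0.9 kcal/mol in the median, at least double the 0.4 kcal/mol of a difference; the accuracy of either level is not what these counts test.

Held against that rule, this pair's difference changes by 0.6 kcal/mol, within the rule's 0.8 kcal/mol; at B3LYP-D3(BJ)/def2-SVP as at B3LYP-D3(BJ)/def2-TZVP, the lower reaction energy belongs to the ethoxycarbonyl member.

How often such an estimate holds was counted on some computed cases of the class; for further cases it may hold less often.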